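The methyl member: `C[N+:4]([B-:7](F)(F)[CH2:3][CH:2]=[CH2:5])=[C:8](C)C>>C[N:4]([B:7](F)F)[C:8](C)(C)[CH2:5][CH:2]=[CH2:3]`. The ethyl member: `CC[N+:4]([B-:7](F)(F)[CH2:3][CH:2]=[CH2:5])=[C:8](C)C>>CC[N:4]([B:7](F)F)[C:8](C)(C)[CH2:5][CH:2]=[CH2:3]`.

Each of the two reactions drawn here, read from left to right, is a transfer of the allyl group from boron to the imine carbon within the adduct of an allylborane with an imine, over a ring of six, giving an aminoborane.

What stays the same in both reactions is the core. Boron B7 carries two fluorines and an allyl chain, and it is bonded to N4, the imine nitrogen. N4 is double-bonded to C8, which bears two methyl groups. As drawn, N4 has the positive charge and B7 the negative one. The chain runs from B7 through the methylene carbon C3 to C2, and C2 is double-bonded to the end carbon C5. In both members C5-C8 forms and C3-B7 breaks, in the same step, across the ring C8, N4, B7, C3, C2, C5. C5-C2 drops to a single bond, C2-C3 rises to a double bond, and N4-C8 drops to a single bond. The one change is the group on N4: a methyl group in the methyl member, an ethyl group in the ethyl member. N4 is a ring atom bonded directly to C8 and B7, which places the group next to one end of the new bond and next to one end of the broken bond. Each product is a neutral aminoborane. Its N4 keeps that group and the boron with both fluorines, and its C8 holds the allyl chain through C5, with the double bond now between C2 and C3.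

Each structure is the one optimised at B3LYP-D3(BJ)/def2-SVP, whatever the level of its energy; all barriers here are electronic energies in the gas phase; which barrier is the lower is said only for gaps over 1.0 kcal/mol; for either member a barrier is the height above the reactant at its lowest located minimum.

At B3LYP-D3(BJ)/def2-SVP the calculation gives 11.4 kcal/mol for the methyl member and 13.0 kcal/mol for the ethyl member: the two lie 1.6 kcal/mol apart, and the methyl member has the lower barrier.

The methyl member's barrier stands at 14.8 kcal/mol and the ethyl member's at 17.1 kcal/mol at ωB97M-V/def2-TZVP; the methyl member's is the lower by 2.3 kcal/mol.

With the change of level the methyl member's barrier moves by +3.4 kcal/mol and the ethyl member's by +4.1 kcal/mol; the gap, the ethyl member's barrier less the methyl member's, goes from +1.6 kcal/mol to +2.3 kcal/mol: a move of 0.7 kcal/mol.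

Over 101 counted pairs, made of 97 reactions of this class, the same change of level moves a barrier by 4.1 kcal/mol in the median and a pair's gap by 0.4 kcal/mol, sizes without sign; eight of ten gaps move by 0.7 kcal/mol or less; 71 of the pairs have a gap that is called at B3LYP-D3(BJ)/def2-SVP: at ωB97M-V/def2-TZVP the order is kept in 70 of these, turned round in none and too close to call in 1; the count takes in this pair too.

If a further pair of this class is in question, carry the gap over from B3LYP-D3(BJ)/def2-SVP to ωB97M-V/def2-TZVP unchanged and allow 0.7 kcal/mol, which covers eight cases of ten; a single barrier is another matter: its median move, 4.1 kcal/mol, is at least twice the gap's, 0.4 kcal/mol; the 0.7 kcal/mol comes from the spread of the gaps' moves and says nothing of the error of either level.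

For this pair the gap's move is 0.7 kcal/mol: within the 0.7 kcal/mol that covers eight cases of ten; the methyl member has the lower barrier at B3LYP-D3(BJ)/def2-SVP and at ωB97M-V/def2-TZVP alike: the order holds.

How often such an estimate holds was counted on some computed cases of the class; for further cases it may hold less often.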